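What can be read off the drawing alone? The reactant `C=[C:9]=[C:3](C)[N:2](C)[CH2:1]N` holds a nitrogen, N2, that carries a methyl group, the methylene carbon C1 and the carbon C3. C1 bears an amino group as well. C3 carries a methyl group and is double-bonded to C9, the middle carbon of an allene whose other end is a terminal methylene. The product `C=[C:9](/[C:3](C)=[N:2]/C)[CH2:1]N` has the same atoms in a different bonding.

Which bonds must change? C1-N2 breaks. C1-C9 forms. In the drawing C3-N2 rises to a double bond, and C3-C9 drops to a single bond. The atoms C1, N2, C3 and C9 make up a ring of four atoms at the saddle point, with C1 held between its old partner and its new one.

What would one expect before any number is known? The forecaster reasoned that the amino group on C1 could steady positive charge on that carbon as its bond to nitrogen stretches. It reasoned that the remaining fragment could carry the matching negative charge over N2, C3 and C9. The forecaster thought that such a separation of charge could not be realised completely in the gas phase, so it pictured a tight arrangement of four centres with both bonds to C1 long and partial. The forecaster argued that C1 should leave readily and that the orbital on C9 should be poorly aligned at the beginning, so it expected the breaking of C1-N2 to be further along than the making of C1-C9. On the barrier, the forecaster judged that cleaving a bond in part with no finished replacement should be costly, above usual pericyclic values but below plain heterolysis.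

How long are the two bonds to C1 at the saddle point? The calculation gives C1-N2 at 2.38 Å and C1-C9 at 2.65 Å at the transition state. On the breaking bond: the forecast of 2.10 Å for C1-N2 came out 0.28 Å too short. On the forming bond: the forecast of 2.25 Å for C1-C9 came out 0.40 Å too short.

Lengths of two unlike bonds say nothing directly about how far each has changed, and a common measure is needed. Here by bond order is meant the Wiberg bond order in the IAO basis, by charge the IAO charge, at B3LYP-D3(BJ)/def2-SVP on the data set's geometries. The calculation gives C1-N2 with a bond order of 0.28 at the transition state and C1-C9 with a bond order of 0.23. On how far each has come: C1-N2 stands at 72% of its change in bond order, and C1-C9 stands at 23% of its change in bond order. On the two bonds compared: the blind forecast that C1-N2 would be further along than C1-C9 at the transition state holds: C1-N2 is further along than C1-C9 at the transition state.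

What of the two bonds that stay in place? The calculation gives C3-N2 with a bond order of 1.52 at the transition state and C3-C9 with a bond order of 1.37. Where does the charge sit? The calculation finds -0.05 e on C1, -0.36 e on N2 and -0.23 e on C9. Which side does the saddle point look like? By the bond orders, on average the two forming and breaking bonds stand at 48% of their change in bond order, and the transition state is central.

Now the energies, and their convention must be fixed beforehand: energies are given in electronic energy at B3LYP-D3/TZVP in the gas phase, unless something else is named, and a barrier is counted from the reactant as the data set optimised it on its own. The saddle point and the energies, at B3LYP-D3/TZVP, come from the RGD1 data set, which assigned the saddle point to this reaction with a trained classifier and reports no path followed from it at a DFT level; ours, on the data set's geometries, are the bond orders and charges, at B3LYP-D3(BJ)/def2-SVP. The data set lists this step in the opposite direction: the side told here as the reactant is the one that it lists as the product, and the barrier told here is counted from the data set's own energies of the saddle point and of that side.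

How high is the climb? The calculation gives a 58.9 kcal/mol barrier in electronic energy at B3LYP-D3/TZVP in the gas phase (above the reactant as the data set optimised it on its own). On that height: the blind forecast of 38.0 kcal/mol for the barrier in electronic energy at B3LYP-D3/TZVP in the gas phase (above the reactant as the data set optimised it on its own) came out 20.9 kcal/mol too low. How do the two sides compare? The calculation gives a -21.5 kcal/mol reaction energy in electronic energy at B3LYP-D3/TZVP in the gas phase (between the molecules of the two sides, each as the data set optimised it on its own). For the way back the calculation gives a reverse barrier of 80.4 kcal/mol in electronic energy at B3LYP-D3/TZVP in the gas phase (above the product as the data set optimised it on its own).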